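Look at which groups sit where in `c1ccc([N+:3](=[CH2:4])[O-:5])cc1.C/[CH:6]=[CH:2]\C(F)(F)F>>C[C@@H:6]1[O:5][N:3](c2ccccc2)[CH2:4][C@@H:2]1C(F)(F)F`. In the first molecule, C4 is a methylene end bonded to N3, and N3 also carries the phenyl ring and O5. N3 has a formal positive charge and O5 a formal negative one. In the alkene, C6 bears a methyl group and C2 bears the trifluoromethyl group, and these two groups stand cis. As drawn, from left to right, this step is a 1,3-dipolar cycloaddition of a nitrone to an alkene.

What must change? Two bonds form, C4-C2 and O5-C6. C4-N3 and C2-C6 each drop to a single bond. The result is a five-membered ring of O5, N3, C4, C2 and C6, with the methyl group on C6 and the trifluoromethyl group on C2.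

What would you predict from these structures alone? The forecaster reasoned that the cis alkene would make the climb somewhat harder than a terminal alkene would. It thought that the trifluoromethyl group and the lost conjugation between the nitrone and the phenyl ring would cost energy on the way to the transition state. For the end of the path, the forecaster reasoned that turning two pi bonds into two sigma bonds would release a great deal of energy. The forecaster expected the eclipsing of the methyl and trifluoromethyl groups in the product to give a little of that back.

So how high is the saddle point? For what comes now, unless the sentence names something else, read every energy as electronic energy at ωB97M-V/def2-TZVP on geometries from B3LYP-D3(BJ)/def2-SVP in the gas phase and every barrier as measured from the separated molecules. You start from the bare electronic energy, where the calculation gives a barrier that comes to 5.2 kcal/mol above the separated molecules, in electronic energy at ωB97M-V/def2-TZVP//B3LYP-D3(BJ)/def2-SVP in the gas phase. The blind forecast of 15.5 kcal/mol for the barrier in electronic energy above the separated molecules at ωB97M-V/def2-TZVP//B3LYP-D3(BJ)/def2-SVP in the gas phase turned out 10.3 kcal/mol too high.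

Now walk through the kinds of energy. Take in the zero-point energy and you reach a barrier that comes to 6.7 kcal/mol above the separated molecules, in electronic energy with zero-point energy at ωB97M-V/def2-TZVP//B3LYP-D3(BJ)/def2-SVP in the gas phase. Enthalpy is next, with a barrier that comes to 6.2 kcal/mol above the separated molecules, in enthalpy at ωB97M-V/def2-TZVP//B3LYP-D3(BJ)/def2-SVP in the gas phase. And free energy? There you meet a barrier that comes to 20.2 kcal/mol above the separated molecules, in free energy (harmonic, 1 atm) at ωB97M-V/def2-TZVP//B3LYP-D3(BJ)/def2-SVP in the gas phase.

The treatment of low modes after Grimme places the entropy of each vibration between that of a harmonic oscillator and that of a free rotor, closer to the rotor the softer the vibration, while zero-point energy and enthalpy stay harmonic. With that treatment you have a barrier that comes to 20.9 kcal/mol above the separated molecules, in free energy (low modes after Grimme, 1 atm) at ωB97M-V/def2-TZVP//B3LYP-D3(BJ)/def2-SVP in the gas phase. Switch the standard state and the harmonic treatment stands at a barrier that comes to 18.3 kcal/mol above the separated molecules, in free energy (harmonic, 1 M) at ωB97M-V/def2-TZVP//B3LYP-D3(BJ)/def2-SVP in the gas phase. The Grimme treatment then stands at a barrier that comes to 19.0 kcal/mol above the separated molecules, in free energy (low modes after Grimme, 1 M) at ωB97M-V/def2-TZVP//B3LYP-D3(BJ)/def2-SVP in the gas phase.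

So far every count began at the separated molecules. Where else could you begin? The complex of the two partners is a second starting point, with a barrier that comes to 11.1 kcal/mol above the complex of the two partners, in electronic energy at ωB97M-V/def2-TZVP//B3LYP-D3(BJ)/def2-SVP in the gas phase. The same start yields a barrier that comes to 13.4 kcal/mol above the complex of the two partners, in free energy (low modes after Grimme, 1 atm) at ωB97M-V/def2-TZVP//B3LYP-D3(BJ)/def2-SVP in the gas phase.

Where does the step lead? The step shows a reaction energy of -36.2 kcal/mol between the minima at the two ends of the path, in electronic energy at ωB97M-V/def2-TZVP//B3LYP-D3(BJ)/def2-SVP in the gas phase. The path carries a reaction energy of -31.2 kcal/mol between the minima at the two ends of the path, in electronic energy at B3LYP-D3(BJ)/def2-SVP in the gas phase. The two sides show a reaction energy of -42.0 kcal/mol between the separate, relaxed molecules of the two sides, in electronic energy at ωB97M-V/def2-TZVP//B3LYP-D3(BJ)/def2-SVP in the gas phase. The blind forecast of -30.0 kcal/mol for the reaction energy in electronic energy between the separate, relaxed molecules of the two sides at ωB97M-V/def2-TZVP//B3LYP-D3(BJ)/def2-SVP in the gas phase turned out 12.0 kcal/mol too high.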